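`C[C:9]1(C)[O:5][CH:6]=[C:4]1C(=O)C(F)(F)F`

The two structures differ in one group only, the one on C4: `C[C:9]1(C)[O:5][CH:6]=[C:4]1C(=O)C(F)(F)F` carries a trifluoroacetyl group there, and `CC(=O)c1ccc([C:4]2=[CH:6][O:5][C:9]2(C)C)cc1` carries a 4-acetylphenyl group. All else in the two molecules is alike, including the two methyl groups on C9. The change is written for the trifluoroacetyl member as `C[C:9]1(C)[O:5][CH:6]=[C:4]1C(=O)C(F)(F)F>>C[C:9](C)=[C:4](C(=O)C(F)(F)F)[CH:6]=[O:5]`, and the 4-acetylphenyl member undergoes the same change at the same labelled atoms. O5-C9 breaks. O5-C6 rises to a double bond, C4-C9 rises to a double bond, and C6-C4 drops to a single bond. The varied group therefore stands on an atom whose bonds to the ring both change, directly next to C9, the carbon end of the breaking bond. Three questions are open. What does the exchange of this group do to the barrier? What charge does each end of O5-C9 carry at the transition state in the two members? Where on the path does each transition state stand, and where does each step end?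

What follows is electronic energy at ωB97M-V/def2-TZVP on geometries from B3LYP-D3(BJ)/def2-SVP in the gas phase wherever nothing else is named, with each barrier counted from the reactant at its lowest located minimum. As for the barrier, the calculation finds that going from the trifluoroacetyl member to the 4-acetylphenyl member raises the barrier in electronic energy above the reactant at its lowest located minimum at ωB97M-V/def2-TZVP//B3LYP-D3(BJ)/def2-SVP in the gas phase by 5.4 kcal/mol, from 22.4 kcal/mol to 27.8 kcal/mol. The method that supplied the geometries has its own pair of barriers, and the barrier in electronic energy above the reactant at its lowest located minimum at B3LYP-D3(BJ)/def2-SVP in the gas phase for the trifluoroacetyl member, 18.9 kcal/mol, is lower than that for the 4-acetylphenyl member, 23.9 kcal/mol.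

The transition states come next. Charges are IAO charges and bond orders are Wiberg bond orders in the IAO basis, at B3LYP-D3(BJ)/def2-SVP. The atom to begin with is C9, joined to C4 and bonded to O5 in the ring. In the optimised structures, the charge on C9 at the transition state of the trifluoroacetyl member, 0.32 e, is more positive than that at the transition state of the 4-acetylphenyl member, 0.28 e. The other end of the breaking bond is O5. There, the charge on O5 at the transition state of the trifluoroacetyl member, -0.43 e, and that at the transition state of the 4-acetylphenyl member, -0.45 e, are about the same. As for the position on the path, the transition state of the trifluoroacetyl member is late, and the transition state of the 4-acetylphenyl member is central.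

Each step ends at an open-chain product with an aldehyde group at C6 and a double bond between C4 and C9. For these two products, the calculation has it that the reaction energy in electronic energy between the reactant and the product, each at its lowest located minimum at ωB97M-V/def2-TZVP//B3LYP-D3(BJ)/def2-SVP in the gas phase for the trifluoroacetyl member, -10.4 kcal/mol, is higher than that for the 4-acetylphenyl member, -16.1 kcal/mol.

Does the barrier go along with the charge on C9 at the transition state?

In this pair the lower barrier in electronic energy above the reactant at its lowest located minimum at ωB97M-V/def2-TZVP//B3LYP-D3(BJ)/def2-SVP in the gas phase goes with the more positive charge on C9 at the transition state.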